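What sits on the reacting atoms? The step as drawn is `C[Si](C)(C)/[CH:1]=[CH:7]/[CH2:3][O:2][C:8](C(F)(F)F)=[NH:4]>>C[Si](C)(C)[C@@H:1]([CH:7]=[CH2:3])[NH:4][C:8](C(F)(F)F)=[O:2]`. C1 carries the trimethylsilyl group and is doubly bonded to C7; C3 is a methylene joined to O2; C8 carries the trifluoromethyl group and is doubly bonded to N4, which bears one hydrogen. The step drawn here, read from left to right, is a [3,3]-sigmatropic rearrangement of an allylic imidate to an amide (the Overman type).

What has to change? N4-C1 forms and O2-C3 breaks. C8-O2 rises to a double bond and N4-C8 drops to a single bond; C3-C7 rises to a double bond and C7-C1 drops to a single bond. The reacting atoms form a ring of six atoms at the transition state, and that ring is a chair.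

What could be said from the structures alone? The forecaster reasoned that the trifluoromethyl group should make the bond to C1 easier to form. It expected the silyl group to cost a little at that forming bond. The forecaster expected a barrier of ordinary height for an unactivated imidate, somewhat reduced by the trifluoromethyl group. The forecaster argued that trading a carbon-nitrogen double bond and a carbon-oxygen single bond for a carbon-oxygen double bond and a carbon-nitrogen single bond should be strongly favourable. It judged the loss of conjugation at the silyl-bearing alkene a small cost. The forecaster expected a clearly downhill step.

How high is the saddle point? What follows is electronic energy at ωB97M-V/def2-TZVP on geometries from B3LYP-D3(BJ)/def2-SVP in the gas phase wherever nothing else is named, with each barrier counted from the reactant at its lowest located minimum. The calculation arrives at a barrier of 36.0 kcal/mol in electronic energy above the reactant at its lowest located minimum at ωB97M-V/def2-TZVP//B3LYP-D3(BJ)/def2-SVP in the gas phase. Set beside that height, the blind forecast of 26.0 kcal/mol for the barrier in electronic energy above the reactant at its lowest located minimum at ωB97M-V/def2-TZVP//B3LYP-D3(BJ)/def2-SVP in the gas phase came out 10.0 kcal/mol too low.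

What separates the two sides at the end? The computed answer is a reaction energy of -14.3 kcal/mol in electronic energy between the separate, relaxed molecules of the two sides at ωB97M-V/def2-TZVP//B3LYP-D3(BJ)/def2-SVP in the gas phase. The blind forecast of -18.0 kcal/mol for the reaction energy in electronic energy between the separate, relaxed molecules of the two sides at ωB97M-V/def2-TZVP//B3LYP-D3(BJ)/def2-SVP in the gas phase came out 3.7 kcal/mol too low.

Does the barrier depend on which energy is quoted? Zero-point energy is the first term to ask about, and with it the saddle point stands at a barrier of 34.8 kcal/mol in electronic energy with zero-point energy above the reactant at its lowest located minimum at ωB97M-V/def2-TZVP//B3LYP-D3(BJ)/def2-SVP in the gas phase. Enthalpy comes next: going from electronic energy to enthalpy at B3LYP-D3(BJ)/def2-SVP in the gas phase lowers the barrier, counted from the reactant at its lowest located minimum, by 1.7 kcal/mol.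

The free energy of activation is the free-energy difference between the transition state and the reactant, the quantity on which a rate constant depends. The harmonic treatment yields a barrier of 36.9 kcal/mol in free energy (harmonic, 1 atm) above the reactant at its lowest located minimum at ωB97M-V/def2-TZVP//B3LYP-D3(BJ)/def2-SVP in the gas phase.

What does the treatment of the low modes do? The calculation then reaches a barrier of 36.0 kcal/mol in free energy (low modes after Grimme, 1 atm) above the reactant at its lowest located minimum at ωB97M-V/def2-TZVP//B3LYP-D3(BJ)/def2-SVP in the gas phase.

Does the standard state matter? The harmonic treatment now stands at a barrier of 36.9 kcal/mol in free energy (harmonic, 1 M) above the reactant at its lowest located minimum at ωB97M-V/def2-TZVP//B3LYP-D3(BJ)/def2-SVP in the gas phase. With the low modes treated as well, the last entry is a barrier of 36.0 kcal/mol in free energy (low modes after Grimme, 1 M) above the reactant at its lowest located minimum at ωB97M-V/def2-TZVP//B3LYP-D3(BJ)/def2-SVP in the gas phase.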